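`C1CC1[C:6]([CH:2]=[CH2:9])=[CH2:3].C=C[CH:5]=[O:8]`

Before any energy is quoted, what has to happen to the atoms? Two bonds form, C9-C5 and C3-O8. They join the diene `C1CC1[C:6]([CH:2]=[CH2:9])=[CH2:3]` to the aldehyde `C=C[CH:5]=[O:8]` through its carbonyl group and leave its vinyl group untouched. Within the diene, C9-C2 drops to a single bond, C6-C3 drops to a single bond, and C2-C6 rises to a double bond. In the aldehyde, C5-O8 drops to a single bond. The product `C=C[C@@H:5]1[CH2:9][CH:2]=[C:6](C2CC2)[CH2:3][O:8]1` carries the cyclopropyl group on C6 and the vinyl group on C5. At the saddle point the reacting atoms form a ring of six atoms, and its shape is exo.

A barrier is a number only once its terms are fixed. Which level, which medium, which kind of energy, counted from where? The convention is this: unless something else is named, an energy here is an electronic energy at B3LYP-D3(BJ)/def2-SVP in the gas phase, and a barrier is counted from the separated molecules. The saddle point and the minima on both sides were optimised at B3LYP-D3(BJ)/def2-SVP, and the two other levels are single points on those structures.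

How high is the climb at the level of the geometries themselves? The calculation finds a 22.8 kcal/mol barrier in electronic energy above the separated molecules at B3LYP-D3(BJ)/def2-SVP in the gas phase. What does the step return once both new bonds are closed? The same treatment yields a reaction energy in electronic energy between the separate, relaxed molecules of the two sides at B3LYP-D3(BJ)/def2-SVP in the gas phase that comes to -23.4 kcal/mol.

A sceptic asks next how the number reads elsewhere. What comes out with another level on the same structures? The single points show a 28.1 kcal/mol barrier in electronic energy above the separated molecules at M06-2X/def2-TZVP//B3LYP-D3(BJ)/def2-SVP in the gas phase. As for the difference, set against B3LYP-D3(BJ)/def2-SVP, M06-2X/def2-TZVP//B3LYP-D3(BJ)/def2-SVP raises the barrier, counted from the separated molecules, by 5.3 kcal/mol, both in electronic energy in the gas phase. For the whole step this level has a reaction energy in electronic energy between the separate, relaxed molecules of the two sides at M06-2X/def2-TZVP//B3LYP-D3(BJ)/def2-SVP in the gas phase that comes to -25.1 kcal/mol.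

One level remains to be asked. For the saddle point it returns a 30.1 kcal/mol barrier in electronic energy above the separated molecules at ωB97X-D/def2-TZVP//B3LYP-D3(BJ)/def2-SVP in the gas phase. Beside it stands a reaction energy in electronic energy between the separate, relaxed molecules of the two sides at ωB97X-D/def2-TZVP//B3LYP-D3(BJ)/def2-SVP in the gas phase that comes to -23.6 kcal/mol. And the distance from the starting value? Here, set against B3LYP-D3(BJ)/def2-SVP, ωB97X-D/def2-TZVP//B3LYP-D3(BJ)/def2-SVP raises the barrier, counted from the separated molecules, by 7.3 kcal/mol, both in electronic energy in the gas phase.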